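`N#Cc1cccc(/[C:9](=[CH:1]/[CH:5]=[CH2:6])[CH:8]=[CH2:4])c1>>N#Cc1cccc([C:9]2=[CH:8][CH2:4][CH2:6][CH:5]=[CH:1]2)c1`

`c1ccc(O/[C:9](=[CH:1]/[CH:5]=[CH2:6])[CH:8]=[CH2:4])cc1>>c1ccc(O[C:9]2=[CH:8][CH2:4][CH2:6][CH:5]=[CH:1]2)cc1`

The two reactions shown share their class: either one, taken from left to right as drawn, is a 6 pi electrocyclic ring closure.

The single change between the two structures is the group on C9: the 3-cyanophenyl member carries a 3-cyanophenyl ring there, the phenoxy member a phenoxy group. On the left-hand side of each reaction stands an open carbon chain. C9 is doubly bonded to C1, C1 is singly bonded to C5, and C5 is doubly bonded to the methylene end C6. C9 also carries a vinyl arm, with C8 doubly bonded to the methylene end C4. On the right-hand side stands a six-membered carbon ring, with the changed group as its one substituent. The bonds change in the same way in both members. C6-C4 forms, a new single bond between the two methylene ends, and it closes the ring. C5-C1 and C9-C8 each rise to a double bond. C6-C5, C1-C9 and C8-C4 each drop to a single bond. C9 is an atom whose bonds change, and the group stands directly on it on both sides. In the 3-cyanophenyl member a ring carbon is bonded to C9, and the cyano group sits at the meta position of that ring, further off. In the phenoxy member an oxygen is bonded to C9 and links it to a phenyl ring.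

Neither the kind of energy nor the level changes: each number is an electronic reaction energy at B3LYP-D3(BJ)/def2-SVP; the four numbers rest on the structures optimised in the gas phase; both reaction energies are defined alike: the difference between the reactant and the product, each at its lowest located minimum, with the left-hand side subtracted; which member has the lower, that is the more negative, reaction energy is said only for differences above 1.0 kcal/mol.

In the gas phase the reaction energy of the 3-cyanophenyl member is -18.8 kcal/mol and that of the phenoxy member -17.0 kcal/mol; the two differ by 1.8 kcal/mol, with the 3-cyanophenyl member the lower.

For the reaction energy in a conductor-like polarizable continuum model of acetonitrile the calculation returns -18.2 kcal/mol for the 3-cyanophenyl member and -16.4 kcal/mol for the phenoxy member: the 3-cyanophenyl member is lower in reaction energy by 1.8 kcal/mol.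

The difference, the phenoxy member's reaction energy less the 3-cyanophenyl member's, is itself a reaction energy: that of a formal exchange, the phenoxy member's reaction run forwards and the 3-cyanophenyl member's run backwards.

The 3-cyanophenyl member's reaction energy shifts by +0.6 kcal/mol between the gas phase and the conductor-like model of acetonitrile; the phenoxy member's shifts by +0.6 kcal/mol; the difference is +1.8 kcal/mol both times: unchanged to the tenth.

In this class, where 108 pairs of 88 reactions are counted, a reaction energy shifts by 0.4 kcal/mol in the median, a difference by 0.2 kcal/mol (sizes only); eight in ten differences change by 0.6 kcal/mol at most; of 81 pairs with a lower member in the gas phase, that member is still the lower in the conductor-like model of acetonitrile in 73, the other one in none, and the call is too close in 8; this pair was itself counted.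

For one more pair from the class, carry the difference in the gas phase over unchanged; eight times out of ten the difference in the conductor-like model of acetonitrile lies within 0.6 kcal/mol of that; the ranking is kept in 73 of 81 ranked pairs; one reaction energy alone shifts by 0.4 kcal/mol in the median, at least double the 0.2 kcal/mol of a difference; what is measured is the change of medium, not the error of the continuum model.

In this pair the difference is the same to the tenth at both settings, within the rule's 0.6 kcal/mol; in the gas phase as in the conductor-like model of acetonitrile, the lower reaction energy belongs to the 3-cyanophenyl member.

How often such an estimate holds was counted on some computed cases of the class; for further cases it may hold less often.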